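Student: How high is the barrier when diazomethane adds across this substituted alkene, and how far does that number differ from one calculation to another?

Tutor: Start with the drawing, `[CH2:2]=[N+:6]=[N-:5].COC(=O)[C:7](CO)=[CH2:8]>>COC(=O)[C@@:7]1(CO)[CH2:2][N:6]=[N:5][CH2:8]1`, and look at what sits on each reacting atom. C7 carries two groups, a methyl ester and a hydroxymethyl group, and its double bond runs to C8. C8 is a plain methylene end with neither group on it. In the other molecule, C2 is a methylene carbon double-bonded to N6. N6 is the central nitrogen and bears the formal plus charge, while N5 is the terminal nitrogen and bears the formal minus charge. So one molecule brings three atoms in a row, C2, N6 and N5, and the other brings two, C7 and C8.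

Now pair up the ends by reading the product. C2 is bonded to C7, and N5 is bonded to C8. The methylene carbon of the diazo unit therefore sits on the substituted alkene carbon, and the terminal nitrogen sits on the methylene end. Walk around the product and you count a ring of five atoms: C7, C2, N6, N5, C8. N6 and N5 carry no formal charge there, and the drawing shows N6-N5 as a double bond on both sides of the arrow. C7 now has four carbon neighbours: the ester carbon, the hydroxymethyl carbon, C2 and C8. It is drawn with a stereo mark, but it is not a stereocentre, since only the labels tell its ring arms apart.

In the calculation, C2-C7 and N5-C8 both form in the same step. At its saddle point the ester carbonyl group is s-trans to the alkene double bond, and there the reacting atoms form a ring of five atoms.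

Energies are electronic, at B3LYP-D3(BJ)/def2-SVP; the barrier is counted from the complex of the two partners; each number in a solvent rests on single points at the gas-phase geometries and is set against the gas phase; 0.5 kcal/mol or less counts as about the same. For this step the calculation finds a barrier of 14.7 kcal/mol in the gas phase. For acetonitrile, the conductor-like model lowers the barrier by 0.1 kcal/mol; SMD lowers it by 0.6 kcal/mol: the first counts as about the same as in the gas phase. For toluene, the conductor-like model lowers the barrier by 0.1 kcal/mol; SMD lowers it by 0.4 kcal/mol: both count as about the same as in the gas phase. In the conductor-like model the barrier comes out about the same in acetonitrile and in toluene: 0.0 kcal/mol apart. Charges are IAO charges. The labelled atoms are C2, N6 and N5 of the diazo unit and C7 and C8 of the alkene: C2-C7 and N5-C8 form at them, C2-N6 and C7-C8 each drop to a single bond, and N6-N5, though drawn double on both sides, changes in its computed bond order. The labelled atoms bear 0.27 e less charge, whatever its sign, at the transition state than at the reactant end of the path. Take 100 steps computed alike whose labelled atoms bear over 0.10 e less charge, signs aside, at the transition state: acetonitrile in the conductor-like model lowers the barrier in 30 of them, leaves it about the same in 35 and raises it in 35; this step is among the 35 with about the same barrier; in SMD acetonitrile lowers this step's barrier.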